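`Fc1ccc([NH2+:7][BH3-:6])cc1.C[N:9]=[CH2:5]>>Fc1ccc([NH:7][BH2:6])cc1.C[NH:9][CH3:5]`

`COC(=O)C[NH2+:7][BH3-:6].C[N:9]=[CH2:5]>>COC(=O)C[NH:7][BH2:6].C[NH:9][CH3:5]`

One class holds both reactions shown: taken from left to right as drawn, either one is a transfer of two hydrogens from an amine borane to an imine.

In both the 4-fluorophenyl member and the (methoxycarbonyl)methyl member, the imine `[CH2:5]=[N:9]C` stands on the left-hand side, with C5 doubly bonded to N9, and the amine `C[NH:9][CH3:5]` stands on the right-hand side. Beside the imine stands an amine borane, `[BH3-:6][NH2+:7]c1ccc(F)cc1` in the 4-fluorophenyl member and `[BH3-:6][NH2+:7]CC(=O)OC` in the (methoxycarbonyl)methyl member. In each, B6 is bonded to N7, H6 is bonded to B6, H7 is bonded to N7, and B6 and N7 carry formal charges. Beside the amine on the right-hand side stands `[BH2:6][NH:7]c1ccc(F)cc1` in the 4-fluorophenyl member and `[BH2:6][NH:7]CC(=O)OC` in the (methoxycarbonyl)methyl member, both uncharged as drawn. The new bonds on the right-hand side are H7-N9 and H6-C5. H7-N7 and B6-H6 are lost, and C5-N9 drops to a single bond. The one group that is changed is the group on N7: a 4-fluorophenyl group in one member, a (methoxycarbonyl)methyl group in the other. On both sides of each reaction it is attached directly to N7, an atom whose bonds change; the fluorine and the ester group lie further off within it.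

Lower means more negative or less positive, and a lower member is named only where the two differ by more than 1.0 kcal/mol; the level B3LYP-D3(BJ)/def2-SVP and the gas phase are common to the four reaction energies; one definition serves both members: right-hand side less left-hand side, taken between the separate, relaxed molecules of the two sides; the same structures, optimised at B3LYP-D3(BJ)/def2-SVP, are used for both kinds of energy, and the harmonic frequencies come from that level; the conditions behind a free energy are an ideal gas at 1 atm for each molecule, and 298.15 K.

Taken in electronic energy, the reaction energy is -35.1 kcal/mol in the 4-fluorophenyl member's case and -29.0 kcal/mol in the (methoxycarbonyl)methyl member's: the 4-fluorophenyl member is lower in reaction energy by 6.1 kcal/mol.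

The 4-fluorophenyl member has a reaction energy of -32.2 kcal/mol in free energy, the (methoxycarbonyl)methyl member one of -27.1 kcal/mol; the 4-fluorophenyl member's reaction energy is the lower of the two, by 5.1 kcal/mol.

The difference, the (methoxycarbonyl)methyl member's reaction energy less the 4-fluorophenyl member's, is what a formal exchange would cost or give: the (methoxycarbonyl)methyl member's reaction forwards together with the 4-fluorophenyl member's backwards.

The shifts from electronic energy to free energy are +2.9 kcal/mol (the 4-fluorophenyl member) and +1.9 kcal/mol (the (methoxycarbonyl)methyl member); the difference was +6.1 kcal/mol and becomes +5.1 kcal/mol: a change of 1.0 kcal/mol.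

From 125 reactions of this class 151 pairs were formed and counted: the median shift of a reaction energy is 2.0 kcal/mol in size, the median change of a difference 0.4 kcal/mol; eight in ten differences change by 0.8 kcal/mol or less; a lower member is named in electronic energy in 95 pairs; in free energy that member stays lower in 83, gives way in none, and the call is too close in 12; that count includes this pair.

If the pair is a new one of this class, no correction is applied: the difference in electronic energy is taken over in free energy, and eight times out of ten that misses by 0.8 kcal/mol or less; in 83 of the 95 ranked pairs the lower member stays the same; for a single reaction energy the median shift is 2.0 kcal/mol, two times the difference's 0.4 kcal/mol or more; what is measured is the change of the kind of energy, not the error of the harmonic treatment.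

Held against that rule, this pair's difference changes by 1.0 kcal/mol, outside the rule's 0.8 kcal/mol; in electronic energy as in free energy, the lower reaction energy belongs to the 4-fluorophenyl member.

How often such an estimate holds was counted on some computed cases of the class; for further cases it may hold less often.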